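What happens to the atoms in this step, and what reaction energy goes with it?

Start with the groups at the reacting atoms in `C[C:3]1=[CH:9][C@@H:1]2[O:2][C:10](=O)[C@H:8]1[C:11](C)=[C:7]2C>>C[c:3]1[cH:9][cH:1][c:7](C)[c:11](C)[cH:8]1.O=[C:10]=[O:2]`. C1 and C8, the two bridgeheads, each carry one hydrogen; C1 holds the ring oxygen O2, and C8 holds C10, the carbon of the carbonyl group. A methyl group sits on each of C3, C11 and C7, three of the four ring carbons bonded to the bridgeheads, and C9, the fourth, bears a hydrogen.

The step drawn here, read from left to right, is a retro-Diels-Alder loss of carbon dioxide from the bicyclic adduct of a 2-pyrone and an alkyne.

The left side is one molecule, a bicyclic lactone: a six-membered carbon ring with C3-C9 and C11-C7 drawn as double bonds, spanned from C1 to C8 by the bridge of O2 and C10. The right side is two molecules: a trimethylbenzene, whose ring is made of those same six carbons, and carbon dioxide, made of C10, O2 and the carbonyl oxygen.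

Two bonds break, C8-C10 and C1-O2. No new bond joins atoms that were apart on the left side. O2-C10 rises to a double bond. C8-C3, C8-C11, C9-C1 and C1-C7, drawn single on the left, gain double-bond character in the benzene ring, and C3-C9 and C11-C7 become bonds of that same ring.

Everything here is at B3LYP-D3(BJ)/def2-SVP in the gas phase, the geometries and harmonic frequencies too; throughout this class one molecule becomes two; both reaction energies are taken between the separate, relaxed molecules of the two sides, the reactant side's energy being taken off the product side's. The correction of this step is -2.5 kcal/mol: its reaction energy is -42.5 kcal/mol in electronic energy and -45.0 kcal/mol with zero-point energy. Zero-point energy is what vibrations hold even at absolute zero; one molecule ends as two, so some vibrations have turned into free motion, and the product side holds less zero-point energy. Over all 8,144 computed steps in which one molecule becomes two, whatever their class, none larger than 24 non-hydrogen atoms, the middle one of the corrections is -3.8 kcal/mol; four in five stay between -5.0 kcal/mol and -2.4 kcal/mol; a step of an unknown class can go by this: take 3.8 kcal/mol off its electronic reaction energy, give or take 1.4 kcal/mol. Among 367 counted steps of this class the median correction is -2.1 kcal/mol; -2.4 kcal/mol to -1.6 kcal/mol holds four in five; this step lies under that range. The finer rule puts the reaction energy with zero-point energy of a further step of the class at its electronic reaction energy less 2.1 kcal/mol, margin 0.5 kcal/mol, that range's farthest reach from its median; a margin here is on the correction alone, not on the reaction energy's own accuracy. For this step the coarser estimate is -46.3 kcal/mol, the computed value -45.0 kcal/mol: 1.3 kcal/mol away, inside the coarser rule's margin of 1.4 kcal/mol. The class's rule on this step: -42.5 kcal/mol less 2.1 kcal/mol gives -44.6 kcal/mol, 0.4 kcal/mol from the computed -45.0 kcal/mol, inside the class's margin of 0.5 kcal/mol; on this step the class's rule is the closer of the two; since the class's margin is the longer side of the class's range, a step beyond the end nearer the median can still lie inside that margin.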